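`CC(C)(C)[N:7]=[N+:9]=[N-:1].C/[CH:2]=[CH:3]\C=O`

I start with the drawing. N7 carries a tert-butyl group and is bonded to N9, and N9 is bonded to the end nitrogen N1. N9 has a formal positive charge, N1 a formal negative one. In the other molecule, C2 and C3 share a double bond. C2 carries a methyl group. C3 carries an aldehyde group. So each of the two alkene carbons has one substituent and one hydrogen. Here is the reaction as I read it: `CC(C)(C)[N:7]=[N+:9]=[N-:1].C/[CH:2]=[CH:3]\C=O>>CC(C)(C)[N:7]1[N:9]=[N:1][C@H:2](C)[C@@H:3]1C=O`.

As drawn, from left to right, this step is a 1,3-dipolar cycloaddition of an azide to an alkene.

I count the changes on the drawing. N7-C3 forms. N1-C2 forms. C3-C2 drops to a single bond, and N7-N9 drops to a single bond. The formal charges on N9 and N1 are gone on the right-hand side. N7, N9, N1, C2 and C3 make a five-membered ring in the drawn product. The tert-butyl group stands on N7, beside C3 with its aldehyde group. The methyl group stands on C2, beside N1. That settles the atoms.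

Now I need the path, and I fix my terms for it. Energies are given in electronic energy at B3LYP-D3(BJ)/def2-SVP in the gas phase and a barrier is counted from the complex of the two partners, unless something else is named. Also, bond orders are Wiberg bond orders in the IAO basis.

I go to the two new bonds themselves, N7-C3 and N1-C2, and I stay with these labels along the way. In the computed path, once 26% of the stretch of the path in which the bonds change lies behind, the electronic energy at B3LYP-D3(BJ)/def2-SVP in the gas phase has come to 16.6 kcal/mol above the complex of the two partners; N7-C3 measures 2.36 Å (bond order 0.13), N1-C2 measures 2.26 Å (0.19).

Where does the transition state lie? The transition state is reached at 48% of the stretch of the path in which the bonds change.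

How high is it? The calculation has a barrier of 20.8 kcal/mol above the complex of the two partners, in electronic energy at B3LYP-D3(BJ)/def2-SVP in the gas phase. Beside it stands a barrier of 24.6 kcal/mol above the complex of the two partners, in electronic energy at ωB97M-V/def2-TZVP//B3LYP-D3(BJ)/def2-SVP in the gas phase.

How far have the bond changes come at that point? Judged by how far the bond changes have come, the transition state is early. The reacting atoms N7, N9, N1, C2 and C3 form a ring of five atoms there, and the carbonyl group on C3 is s-trans. The path has a single stage.

I check N7-C3 and N1-C2 once more. Next on the computed path, once 74% of the stretch of the path in which the bonds change lies behind, the electronic energy at B3LYP-D3(BJ)/def2-SVP in the gas phase has come to 11.9 kcal/mol above the complex of the two partners; N7-C3 measures 1.93 Å (bond order 0.62), N1-C2 measures 1.63 Å (0.83). At 74% of that stretch the path is not yet at its end: the energy there lies 27.3 kcal/mol above the minimum at the product end of the path. Across the whole step I have a reaction energy of -15.4 kcal/mol between the minima at the two ends of the path, in electronic energy at B3LYP-D3(BJ)/def2-SVP in the gas phase. With the geometries unchanged, a better level, ωB97M-V/def2-TZVP, gives this step a reaction energy of -22.9 kcal/mol.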